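Student: When I read a barrier for a step like this one, how much of that number belongs to the level of theory?

Tutor: Let us take one case and begin with the drawing: `CC(=O)[CH:2]=[N+:5]=[N-:8].C[C:3]#[C:4]C(F)(F)F>>CC(=O)[C@H:2]1[N:5]=[N:8][C:4](C(F)(F)F)=[C:3]1C`. On the left, C2 carries one hydrogen and an acetyl group, and it is double-bonded to N5, the middle nitrogen, which has a formal plus charge; N8 at the end of the chain has a formal minus charge. In the partner, C3 carries a methyl group, C4 carries a trifluoromethyl group, and a triple bond joins the two. On the right, C2-C3 and N8-C4 are new bonds, C2-N5 drops to a single bond, and C3-C4 is now a double bond. The drawn product is a five-membered ring of C2, N5, N8, C4 and C3.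

The step drawn here, read from left to right, is a 1,3-dipolar cycloaddition of a diazo compound to an alkyne.

The saddle point and the minima on both sides were optimised at B3LYP-D3(BJ)/def2-SVP in the gas phase, and every other level in this answer is a single point on those geometries. At that saddle point the reacting atoms form a ring of five atoms. So the structures stay put, and only the way of counting their energy changes. How high is the barrier, then, what does the whole step release, and what does each further level say to both questions?

One convention comes before any energy: unless something else is named, barriers are counted from the separated molecules and given in electronic energy, in the gas phase, at B3LYP-D3(BJ)/def2-SVP. The step has a barrier that comes to 13.0 kcal/mol above the separated molecules, in electronic energy at B3LYP-D3(BJ)/def2-SVP in the gas phase. For the whole step the calculation finds a -48.0 kcal/mol reaction energy between the separate, relaxed molecules of the two sides, in electronic energy at B3LYP-D3(BJ)/def2-SVP in the gas phase.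

Now take the dispersion term away and keep the basis set. There the step has a barrier that comes to 20.9 kcal/mol above the separated molecules, in electronic energy at B3LYP/def2-SVP//B3LYP-D3(BJ)/def2-SVP in the gas phase. Its counterpart for the whole step is a -40.8 kcal/mol reaction energy between the separate, relaxed molecules of the two sides, in electronic energy at B3LYP/def2-SVP//B3LYP-D3(BJ)/def2-SVP in the gas phase. At B3LYP-D3(BJ)/def2-SVP, in electronic energy, the D3(BJ) dispersion term lowers the barrier, counted from the separated molecules, by 7.9 kcal/mol.

Next, put the dispersion term back and change the basis set, which brings us to B3LYP-D3(BJ)/def2-TZVP. This single point has a barrier that comes to 16.3 kcal/mol above the separated molecules, in electronic energy at B3LYP-D3(BJ)/def2-TZVP//B3LYP-D3(BJ)/def2-SVP in the gas phase. The two ends of the step are then separated by a -40.4 kcal/mol reaction energy between the separate, relaxed molecules of the two sides, in electronic energy at B3LYP-D3(BJ)/def2-TZVP//B3LYP-D3(BJ)/def2-SVP in the gas phase. With B3LYP-D3(BJ)/def2-SVP as the reference, B3LYP-D3(BJ)/def2-TZVP//B3LYP-D3(BJ)/def2-SVP gives a barrier, counted from the separated molecules, that is 3.3 kcal/mol higher, in electronic energy in the gas phase.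

Then comes a second functional in three basis sets, and we can walk through them one at a time, on the same geometries. The first is M06-2X/6-31G(d). The calculation arrives at a barrier that comes to 14.5 kcal/mol above the separated molecules, in electronic energy at M06-2X/6-31G(d)//B3LYP-D3(BJ)/def2-SVP in the gas phase. For the whole step it has a -53.1 kcal/mol reaction energy between the separate, relaxed molecules of the two sides, in electronic energy at M06-2X/6-31G(d)//B3LYP-D3(BJ)/def2-SVP in the gas phase. With B3LYP-D3(BJ)/def2-SVP as the reference, M06-2X/6-31G(d)//B3LYP-D3(BJ)/def2-SVP gives a barrier, counted from the separated molecules, that is 1.5 kcal/mol higher, in electronic energy in the gas phase.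

What about the second basis set? Here we find a barrier that comes to 15.9 kcal/mol above the separated molecules, in electronic energy at M06-2X/6-311+G(d,p)//B3LYP-D3(BJ)/def2-SVP in the gas phase. The whole step comes out with a -47.8 kcal/mol reaction energy between the separate, relaxed molecules of the two sides, in electronic energy at M06-2X/6-311+G(d,p)//B3LYP-D3(BJ)/def2-SVP in the gas phase. With B3LYP-D3(BJ)/def2-SVP as the reference, M06-2X/6-311+G(d,p)//B3LYP-D3(BJ)/def2-SVP gives a barrier, counted from the separated molecules, that is 2.9 kcal/mol higher, in electronic energy in the gas phase.

That leaves the third basis set. This single point yields a barrier that comes to 18.5 kcal/mol above the separated molecules, in electronic energy at M06-2X/def2-TZVP//B3LYP-D3(BJ)/def2-SVP in the gas phase. Alongside it stands a -44.5 kcal/mol reaction energy between the separate, relaxed molecules of the two sides, in electronic energy at M06-2X/def2-TZVP//B3LYP-D3(BJ)/def2-SVP in the gas phase. With B3LYP-D3(BJ)/def2-SVP as the reference, M06-2X/def2-TZVP//B3LYP-D3(BJ)/def2-SVP gives a barrier, counted from the separated molecules, that is 5.5 kcal/mol higher, in electronic energy in the gas phase.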